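Two bonds have to be made in `O=c1o[cH:1][cH:7][cH:9][c:4]1Cl.[CH:3]#[CH:2]>>O=C1O[C@@H:1]2[CH:7]=[CH:9][C@@:4]1(Cl)[CH:3]=[CH:2]2`: C4-C3 and C1-C2. Each pair of atoms joined in the reactants stays joined in the product, so no link is lost outright. The two partners are `O=c1occcc1Cl` and `C#C`, and the product is `O=C1O[C@H]2C=C[C@]1(Cl)C=C2`. As drawn, from left to right, this step is a Diels-Alder reaction of a 2-pyrone with an alkyne.

The pyrone is a six-membered ring of five carbons and one oxygen. Going round it from the ring oxygen, one meets C1, C7, C9, C4 and then the carbonyl carbon, which closes the ring back to the oxygen. C1 carries a hydrogen and is bonded directly to the ring oxygen. C4 carries the chlorine and is bonded directly to the carbonyl carbon. The two ring atoms that take up new bonds thus differ as drawn: one stands next to the ring oxygen and bears hydrogen, the other stands next to the carbonyl group and bears chlorine. C7 and C9, which lie between them, each bear one hydrogen and take up no new bond. The alkyne brings C3 and C2, each with one hydrogen and no other group. C3 bonds to the chlorine-bearing C4, and C2 bonds to C1 beside the ring oxygen.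

Within the pyrone the drawn bonding has to shift. C4-C9 drops to a single bond. C7-C1 drops to a single bond. C9-C7 rises to a double bond. C3-C2, triple in the alkyne, is a double bond in the product.

The product has two bridgehead carbons, C1 and C4, joined by three two-atom bridges: C7 and C9 with their double bond, C3 and C2 with theirs, and the ester link of carbonyl carbon and ring oxygen. C1 now bears hydrogen, the ring oxygen, C7 and C2. C4 bears chlorine, the carbonyl carbon, C9 and C3. Each of the three rings that run through the two bridgeheads has six members.

At B3LYP-D3(BJ)/def2-SVP in the gas phase: electronic energies, counted from the complex of the two partners; a bond's progress is the share made of its change in Wiberg bond order between the path's two ends. 23.6 kcal/mol up to the saddle point, -31.1 kcal/mol from end to end of the path. The saddle point in numbers: C4-C3 2.28 Å (bond order 0.30) and C1-C2 2.14 Å (bond order 0.38). The 375 steps of its class, computed alike, have a median of 33% for how far the two forming bonds have come at the saddle point, and eight of ten lie between 31% and 34%; here it is 34% on the mean: this step lies at the upper edge of that span, within a point of its end. Up to a reaction energy of -32.2 kcal/mol, their median, these steps make up the more downhill half, with saddle points at a median of 32%; the other half at 34%: in this class the bonds have come less far at the saddle points of the more downhill steps; this step is of the less downhill half. Three classes computed alike, in the order of their median reaction energies, each with that median and with the median of how far the bonds have come at its saddle points: a 1,3-dipolar cycloaddition of a nitrile ylide to an imine, 35 steps: -56.2 kcal/mol, 26%; this step's class, 375 steps: -32.2 kcal/mol, 33%; a four-electron ring opening of a 1-azetine, 354 steps: -6.3 kcal/mol, 47%. Within 2 points of the median of this step's class: there lie eight of ten or more of its steps, and so much a next step of the class has to allow for; less far the more downhill that next step is.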